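`CCC(=O)C(C)(C)[c:3]1[n:9][s:1][c:7](=O)[o:5]1>>CCC(=O)C(C)(C)[C:3]#[N+:9][S-:1].O=[C:7]=[O:5]`

`CC(C)(CC#N)[c:3]1[n:9][s:1][c:7](=O)[o:5]1>>CC(C)(CC#N)[C:3]#[N+:9][S-:1].O=[C:7]=[O:5]`

One class holds both reactions shown: taken from left to right as drawn, either one is a loss of carbon dioxide from a 1,3,4-oxathiazol-2-one to a nitrile sulfide.

The propanoyl member and the cyanomethyl member each have one molecule with a five-membered ring on the left-hand side and two molecules on the right-hand side. The ring runs from C3 through N9, S1, C7 and O5 back to C3, and C7 also bears a doubly bonded oxygen. On the right-hand side, one molecule is the nitrile sulfide, with C3, N9 and S1 in a row, a positive formal charge on N9 and a negative formal charge on S1. The other is carbon dioxide, made up of C7, O5 and the doubly bonded oxygen. Two bonds of the ring break, C3-O5 and S1-C7, and no new bond joins atoms that are unbonded on the left-hand side. C3-N9 is drawn as a triple bond on the right-hand side, and C7-O5 rises to a double bond. The one group that is changed is the propanoyl group in the propanoyl member and the cyanomethyl group in the cyanomethyl member. On the left-hand side it is attached to the carbon bonded to C3, so one carbon lies between the group and C3. The nitrile sulfide on the right-hand side carries it at the same place, and carbon dioxide holds no part of it.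

The four numbers rest on the structures optimised in the gas phase; lower means further towards the negative; at 1.0 kcal/mol or less apart, two reaction energies are too close to call; either member's reaction energy is a difference between the separate, relaxed molecules of the two sides: right-hand side less left-hand side; only the medium changes; the reaction energies stay electronic and at B3LYP-D3(BJ)/def2-SVP.

The reaction energies in the gas phase are 16.4 kcal/mol (the propanoyl member) and 17.6 kcal/mol (the cyanomethyl member), so that the propanoyl member lies 1.2 kcal/mol lower.

For the reaction energy in a conductor-like polarizable continuum model of toluene the calculation returns 14.9 kcal/mol for the propanoyl member and 15.8 kcal/mol for the cyanomethyl member: a difference of 0.9 kcal/mol, too close to call.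

Run the cyanomethyl member's reaction forwards and the propanoyl member's backwards, on paper: the energy of that exchange is the cyanomethyl member's reaction energy less the propanoyl member's.

The shifts from the gas phase to the conductor-like model of toluene are -1.5 kcal/mol (the propanoyl member) and -1.8 kcal/mol (the cyanomethyl member); with its sign, the difference is +1.2 kcal/mol before and +0.9 kcal/mol after the change, 0.3 kcal/mol apart.

The count for this class covers 189 pairs built from 157 reactions: signs aside, the median is 1.2 kcal/mol for a reaction energy's shift and 0.2 kcal/mol for a difference's change, and 0.4 kcal/mol bounds the change in eight pairs out of ten; 50 pairs can be ranked in the gas phase, and in the conductor-like model of toluene the ranking is unchanged in 37, reversed in none and lost, as too close, in 13; this pair is one of the pairs counted for the class.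

For one more pair from the class, the difference in the gas phase is kept as the estimate in the conductor-like model of toluene, with 0.4 kcal/mol either way covering eight cases out of ten; in 37 of the 50 ranked pairs the lower member stays the same; for a single reaction energy the median shift is 1.2 kcal/mol: at least twice a difference's 0.2 kcal/mol; the 0.4 kcal/mol reflects how the differences scatter, not how accurate the continuum model is.

The rule, applied to this pair, misses by 0.3 kcal/mol, within the 0.4 kcal/mol allowed; and a ranking is possible in the gas phase (the propanoyl member lower) but not in the conductor-like model of toluene.

How often such an estimate holds was counted on some computed cases of the class; for further cases it may hold less often.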